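For `C[O:5][C:1](C)(C)[C@H:3](O)[C:6]#N>>C[C:1](C)=[CH:3]O.C[O:5][C:6]#N`, which bonds have to be made and broken, and how much does the barrier depend on the kind of calculation behind it?

O5-C6 has to be made, and C3-C6 and C1-O5 have to be broken. The steps of one class all share one pattern of changing bonds between the same elements; in this step a carbon-oxygen bond forms, a carbon-carbon bond breaks, a carbon-oxygen bond breaks and a carbon-carbon single bond becomes a double bond; the members are steps that start from one molecule, taken from two public data sets and computed anew. Of a structure only the changing bonds, and which of them have an atom in common, decide on membership; 10 non-hydrogen atoms is the largest member's size.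

Take the reactant, `C[O:5][C:1](C)(C)[C@H:3](O)[C:6]#N`, one reacting atom at a time. C1 is a quaternary carbon: it carries two methyl groups, the oxygen O5 and the neighbouring carbon C3. O5 is an ether oxygen, bonded to C1 on one side and to a methyl group on the other. C3 is drawn as a stereocentre and carries one hydrogen, a hydroxyl group and the cyano carbon C6, which has a triple bond to nitrogen. O5 and C6 are not bonded in the reactant; the path between them runs through C1 and C3. At the saddle point the reacting atoms C1, C3, C6 and O5 form a ring of four atoms. C1-C3 rises to a double bond, and the reactant comes apart into two molecules: `C[C:1](C)=[CH:3]O`, in which C3 now bears the hydroxyl group and a hydrogen beside that double bond, and `C[O:5][C:6]#N`, in which C6 now bears O5 and its nitrogen.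

Counted from the minimum at the reactant end of the path: electronic energies, gas phase, geometries from B3LYP-D3(BJ)/def2-SVP throughout. This step's barrier is 69.3 kcal/mol at M06-2X/def2-TZVP and 66.2 kcal/mol at ωB97M-V/def2-TZVP: it moves by -3.1 kcal/mol. Eight of ten of the 343 steps of its class computed alike show a move between -3.1 kcal/mol and -0.5 kcal/mol, with a median of -2.2 kcal/mol: this step lies at the lower edge of that span. Take the barrier at M06-2X/def2-TZVP of a next step computed alike and add the median of its class; the barrier at ωB97M-V/def2-TZVP should lie within 1.7 kcal/mol of that: the sum lay that near in eight of ten or more of the steps counted. Taken as it is, this step's barrier at M06-2X/def2-TZVP misses the one at ωB97M-V/def2-TZVP by 3.1 kcal/mol; adding the median gives 67.1 kcal/mol and leaves 0.9 kcal/mol: within the allowance. The 343 steps counted include this step.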